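Start with the bonds in `C=C/[CH:3]=[C:8](c1c(F)c(F)c(F)c(F)c1F)\[CH:2]=[CH:9]/[CH3:5]>>C=C[CH2:3]/[C:8](c1c(F)c(F)c(F)c(F)c1F)=[CH:2]\[CH:9]=[CH2:5]`: H5-C5 breaks and H5-C3 forms, so the hydrogen H5 leaves the methyl carbon C5 and lands on C3. Now walk along the chain between those two carbons. C5-C9 rises to a double bond and C2-C8 rises to a double bond, and in the same step C9-C2 drops to a single bond and C8-C3 drops to a single bond. Count the atoms of that chain: C5, C9, C2, C8 and C3, five carbons, with H5 travelling from one end to the other. The pentafluorophenyl ring is bonded to C8 and the vinyl group to C3, and neither of these two groups has a bond that changes.

The step drawn here, read from left to right, is a [1,5]-sigmatropic hydrogen shift.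

What does this shift cost? And when someone quotes you the barrier, which barrier do they mean? One saddle point can carry several numbers, all of them correct, and you want to know which is which.

What follows is electronic energy at ωB97M-V/def2-TZVP on geometries from B3LYP-D3(BJ)/def2-SVP in the gas phase wherever nothing else is named, with each barrier counted from the reactant at its lowest located minimum. For the passage of H5 from C5 to C3, the calculation finds a barrier in electronic energy above the reactant at its lowest located minimum at ωB97M-V/def2-TZVP//B3LYP-D3(BJ)/def2-SVP in the gas phase that comes to 41.4 kcal/mol. Call that the starting line for everything below.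

What happens once you include the zero-point vibrations? With that term in, you have a barrier in electronic energy with zero-point energy above the reactant at its lowest located minimum at ωB97M-V/def2-TZVP//B3LYP-D3(BJ)/def2-SVP in the gas phase that comes to 38.4 kcal/mol. And what does enthalpy make of it? Here you read a barrier in enthalpy above the reactant at its lowest located minimum at ωB97M-V/def2-TZVP//B3LYP-D3(BJ)/def2-SVP in the gas phase that comes to 37.7 kcal/mol.

What you want for a rate is the activation term in the exponent of a rate expression: the difference between the saddle point and the starting minimum, with heat and disorder both counted, at a stated temperature and standard state. Where does that put this step? With all vibrations taken as harmonic, the calculation arrives at a barrier in free energy (harmonic, 1 atm) above the reactant at its lowest located minimum at ωB97M-V/def2-TZVP//B3LYP-D3(BJ)/def2-SVP in the gas phase that comes to 39.4 kcal/mol.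

Does the treatment of the low modes matter? Hand those modes to the Grimme treatment and you have a barrier in free energy (low modes after Grimme, 1 atm) above the reactant at its lowest located minimum at ωB97M-V/def2-TZVP//B3LYP-D3(BJ)/def2-SVP in the gas phase that comes to 39.2 kcal/mol.

And the standard state? Keep the harmonic modes and change it, and the figure is a barrier in free energy (harmonic, 1 M) above the reactant at its lowest located minimum at ωB97M-V/def2-TZVP//B3LYP-D3(BJ)/def2-SVP in the gas phase that comes to 39.4 kcal/mol. Do the same with the Grimme treatment and you reach a barrier in free energy (low modes after Grimme, 1 M) above the reactant at its lowest located minimum at ωB97M-V/def2-TZVP//B3LYP-D3(BJ)/def2-SVP in the gas phase that comes to 39.2 kcal/mol.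

Where does the step lead, then? The step has a reaction energy of 0.2 kcal/mol in electronic energy between the minima at the two ends of the path at ωB97M-V/def2-TZVP//B3LYP-D3(BJ)/def2-SVP in the gas phase. It also has a reaction energy of 1.3 kcal/mol in electronic energy between the minima at the two ends of the path at B3LYP-D3(BJ)/def2-SVP in the gas phase.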